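Let us put on the board what the forecaster could see, and what not. It had the drawn structures, the list of bonds that change, the method and the medium. No computed number reached it. The reactant is `C[C@@H:8]1[CH2:3][N:7](O)[C:6]1=O`, a four-membered ring made of C8, C6, N7 and C3. C8 carries a methyl group, C6 carries the carbonyl oxygen, N7 carries a hydroxyl group, and C3 is a methylene. The products are `CC=C=O` and `C=NO`. With labels the whole step is `C[C@H:8]1[C:6](=O)[N:7](O)[CH2:3]1>>C[CH:8]=[C:6]=O.O[N:7]=[CH2:3]`. Two ring bonds break, C8-C3 and N7-C6. In the drawn products C8-C6 rises to a double bond and C3-N7 rises to a double bond. The ring is cut across into two pieces, each keeping one of the old ring bonds.

Now the reasoning from the structures alone. The forecaster reasoned that an evenly balanced fragmentation of such a ring would be electronically disfavoured, so it expected the two breaking bonds to be unequally advanced at the saddle point. It expected the stretching of C8-C3 to be the natural way in. The forecaster argued that the carbonyl group at C6 would take up negative charge developing on C8, while the lone pair on N7 would support positive charge developing on C3. The forecaster thought that the methyl group on C8 would help the emerging fragment somewhat. The hydroxyl group on N7 was expected to make the nitrogen a poorer helper for C3, and that should push the barrier up. For N7-C6 the forecaster expected a smaller stretch at the transition state than for C8-C3. With one bond advanced and the other only partly broken, it guessed a transition state of central position. For the barrier the forecaster assumed the range that it thought typical of thermal fragmentations of rings of this kind.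

We turn to the calculation, and we start with geometry. The reacting atoms form a ring of four atoms at the saddle point. The path starts with C8-C3 at 1.56 Å at the reactant end of the path and N7-C6 at 1.38 Å. For the carbon-carbon bond the optimised saddle point has C8-C3 at 2.49 Å at the transition state. On that distance, the forecast of 2.20 Å for C8-C3 is 0.29 Å shorter than the calculated value. The ring amide bond comes next, and we find N7-C6 at 1.60 Å. The forecast of 1.75 Å for N7-C6 is 0.15 Å longer than the calculated value and counts as a hit.

How far have the bonds come? A convention is needed for that question: the charges are IAO charges and the bond orders are of Wiberg's kind, in the IAO basis. In these terms, the bond order of C8-C3 at the transition state, 0.31, is smaller than that of N7-C6, 0.70. The two bonds that stay in the fragments show a bond order of 1.32 for C8-C6 at the transition state and a bond order of 1.29 for C3-N7. Expressed as progress, C8-C3 stands at 68% of its change in bond order, and N7-C6 stands at 40% of its change in bond order. Over both, the two breaking bonds have made 54% of their change in bond order on average. As to where the saddle point lies on the path, the blind forecast that the transition state would be central holds: the saddle point is central.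

What remains is the energy. Our convention here: barriers are counted from the minimum at the reactant end of the path; unless something else is named they are given in electronic energy, in the gas phase, at B3LYP-D3(BJ)/def2-SVP. Between the two ends of the path we have a reaction energy in electronic energy between the minima at the two ends of the path at B3LYP-D3(BJ)/def2-SVP in the gas phase that comes to 22.5 kcal/mol. Two single-point checks on the climb are available. One of them yields a barrier of 65.8 kcal/mol in electronic energy above the minimum at the reactant end of the path at M06-2X/def2-TZVP//B3LYP-D3(BJ)/def2-SVP in the gas phase. The other yields a barrier of 67.3 kcal/mol in electronic energy above the minimum at the reactant end of the path at ωB97M-V/def2-TZVP//B3LYP-D3(BJ)/def2-SVP in the gas phase. On the method of the geometry itself the climb comes out as a barrier of 63.2 kcal/mol in electronic energy above the minimum at the reactant end of the path at B3LYP-D3(BJ)/def2-SVP in the gas phase. For this height, the blind forecast of 49.0 kcal/mol for the barrier in electronic energy above the minimum at the reactant end of the path at B3LYP-D3(BJ)/def2-SVP in the gas phase lies 14.2 kcal/mol under the calculated value.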